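In the imine `C[N:1]=[CH2:5]`, N1 carries a methyl group and a double bond to C5, and C5 is a methylene end with two hydrogens and no further substituent. In the hydrazine `C=[CH:2][NH:7]N`, N7 stands between a vinyl group and an amino group: C2, the inner carbon of the vinyl group, bears one hydrogen and is doubly bonded to the terminal methylene, and N7 bears one hydrogen and the amino nitrogen. Both molecules are neutral. The reaction as drawn is `C[N:1]=[CH2:5].C=[CH:2][NH:7]N>>C=[CH:2][N:1](C)[CH2:5][NH:7]N`. A class means here the same pattern of bonds that form, break or change their order, between the same elements; its members are steps of two public data sets, computed anew.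

Four atoms react: N1 and C5 of the imine, C2 and N7 of the hydrazine. Two bonds form, C5-N7 and N1-C2, and one breaks, N7-C2. In the same step C5-N1 drops to a single bond. The vinyl group thus passes from N7 to N1, while N7 finds a new partner in C5. At the saddle point N1, C2, N7 and C5 make up a ring of four atoms, two from each molecule. No hydrogen changes its place in this step: C5 keeps two, C2 keeps one and N7 keeps one. The nitrogen-nitrogen bond of the hydrazine and the carbon-carbon double bond of the vinyl group stay as drawn. In the product `C=[CH:2][N:1](C)[CH2:5][NH:7]N`, N1 bears the methyl group, the vinyl group and C5, with no hydrogen and no formal charge, and C5 is a methylene link between N1 and N7.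

Gas phase, electronic energies, barriers from the separated molecules; the geometries come from B3LYP-D3(BJ)/def2-SVP. This step's barrier reads 56.6 kcal/mol at B3LYP/def2-SVP and 51.0 kcal/mol at B3LYP-D3(BJ)/def2-SVP, a move by -5.6 kcal/mol. Over 106 steps of the class, computed alike, that change has a median of -6.7 kcal/mol; its middle eight tenths run from -8.1 kcal/mol to -5.1 kcal/mol: this step lies inside that span. Add the class's median to a barrier at B3LYP/def2-SVP: in eight of ten or more of these steps the sum lay within 1.6 kcal/mol of the barrier at B3LYP-D3(BJ)/def2-SVP; on a next step of the class allow for as much. On this step itself 56.6 kcal/mol with the median added gives 49.9 kcal/mol, 1.1 kcal/mol from the 51.0 kcal/mol at B3LYP-D3(BJ)/def2-SVP: within that allowance; without the median added the miss is 5.6 kcal/mol; this step is itself among the 106 steps counted.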